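`O=[C:1]1[CH:8]=[C:7](c2ccccc2)[C@H:4]1C1CC1>>O=[C:1]=[CH:8]/[C:7](c1ccccc1)=[CH:4]/C1CC1`

`O=[C:1]1[CH:8]=[C:7](c2ccccc2)[C@H:4]1C1OCCO1>>O=[C:1]=[CH:8]/[C:7](c1ccccc1)=[CH:4]/C1OCCO1`

The two reactions drawn here belong to one class: read from left to right, each is an electrocyclic ring opening of a cyclobutenone to a vinylketene.

What stays the same in both reactions is the core: a four-membered ring of carbon atoms holding a ketone and a ring double bond, with a phenyl group on one of the alkene carbons. In the cyclopropyl member and the 1,3-dioxolan-2-yl member alike, C1 is the ketone carbon, C8 is the alkene carbon next to it, C7 is the alkene carbon carrying the phenyl group, and C4 is the saturated ring carbon that joins C7 back to C1. The bond that breaks is C1-C4, and no new bond forms between atoms that were apart, which opens the ring into a chain. Along the way, C1-C8 rises to a double bond, C7-C4 rises to a double bond, and C8-C7 drops to a single bond. The one group that is changed sits directly on C4, an atom that loses a bond in the opening. The cyclopropyl member has a three-membered carbon ring there, joined through one of its carbons. The 1,3-dioxolan-2-yl member has a five-membered ring there with two oxygen atoms, joined through the carbon between those oxygens. Each product is an open-chain vinylketene, with the ketene end at C1 and C8, the phenyl group on C7, and the changed group on the alkene end at C4.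

Each structure is the one optimised at B3LYP-D3(BJ)/def2-SVP, whatever the level of its energy; all barriers here are electronic energies in the gas phase; for either member a barrier is the height above the reactant at its lowest located minimum; no lower barrier is named where the two lie within 1.0 kcal/mol.

The cyclopropyl member comes to a barrier of 25.8 kcal/mol at M06-2X/def2-TZVP, the 1,3-dioxolan-2-yl member to one of 27.9 kcal/mol; the gap is 2.1 kcal/mol, and the lower barrier is the cyclopropyl member's.

At ωB97M-V/def2-TZVP the calculation gives 26.8 kcal/mol for the cyclopropyl member and 28.6 kcal/mol for the 1,3-dioxolan-2-yl member: the two lie 1.8 kcal/mol apart, and the cyclopropyl member has the lower barrier.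

Set against M06-2X/def2-TZVP, ωB97M-V/def2-TZVP moves the cyclopropyl member's barrier by +1.0 kcal/mol and the 1,3-dioxolan-2-yl member's by +0.7 kcal/mol: the gap (the 1,3-dioxolan-2-yl member's barrier less the cyclopropyl member's) goes from +2.1 kcal/mol to +1.8 kcal/mol and so moves by 0.3 kcal/mol.

Over 350 counted pairs, made of 307 reactions of this class, the sizes of the moves have these medians: 0.8 kcal/mol for a barrier, 0.2 kcal/mol for a gap; for eight of ten gaps the move is 0.4 kcal/mol or less; where the gap is called at M06-2X/def2-TZVP, in 223 pairs, the order holds at ωB97M-V/def2-TZVP in 205, turns in none and is too close to call in 18; this pair is one of those counted.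

As for a further pair of this class, the estimate of the gap at ωB97M-V/def2-TZVP is the gap at M06-2X/def2-TZVP, to within 0.4 kcal/mol in eight cases of ten; against a gap's 0.2 kcal/mol, a barrier's own median move is 0.8 kcal/mol: twice as much or more; what is counted is how the change of level carries through a pair, not the error of either level.

With 0.3 kcal/mol, the move of this pair's gap lies within the 0.4 kcal/mol that eight of ten keep; the pair's order holds: the cyclopropyl member has the lower barrier at M06-2X/def2-TZVP and at ωB97M-V/def2-TZVP.

How often such an estimate holds was counted on some computed cases of the class; for further cases it may hold less often.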